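I start with what is drawn. One molecule is `Clc1ccc([CH:9]=[N+:3]=[N-:8])cc1`. C9 carries one hydrogen and the chlorophenyl ring. N3 sits between C9 and the terminal N8. The other molecule is `CCOC[C:7]#[CH:6]`. C6 is the alkyne end with its hydrogen. C7 carries the ethoxymethyl chain. So a chain of three atoms meets a pair of atoms, and a ring of five atoms can close.

There is a fork, and it is about orientation. Two bonds form on each path. I take one way: C9-C7 forms and N8-C6 forms, as in `Clc1ccc([CH:9]=[N+:3]=[N-:8])cc1.CCOC[C:7]#[CH:6]>>CCOC[C:7]1=[CH:6][N:8]=[N:3][C@H:9]1c1ccc(Cl)cc1`. I call this the substituted carbon at carbon path. I take the other way: C9-C6 forms and N8-C7 forms, as in `Clc1ccc([CH:9]=[N+:3]=[N-:8])cc1.CCOC[C:7]#[CH:6]>>CCOC[C:7]1=[CH:6][C@H:9](c2ccc(Cl)cc2)[N:3]=[N:8]1`. That is the substituted carbon at nitrogen path.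

I look at the two products. In `CCOC[C:7]1=[CH:6][N:8]=[N:3][C@H:9]1c1ccc(Cl)cc1`, the carbon with the aryl group is bonded to the carbon with the chain. In `CCOC[C:7]1=[CH:6][C@H:9](c2ccc(Cl)cc2)[N:3]=[N:8]1`, C6 with its hydrogen lies between those two carbons, and the chain carbon is bonded to N8. Each product has a double bond between C7 and C6 and another between N3 and N8.

Which orientation should have the lower barrier? The forecaster reasoned that the largest orbital coefficient of the dipole would sit on C9. It reasoned that substitution would diminish the coefficient on C7, so C9 should pair with C6. The forecaster thought that the aryl group and the chain would come close in the path with C9 on C7. With C9 on C6, the two groups should end up on opposite sides of the forming ring. The forecaster expected that the substituted carbon at nitrogen path would have the lower barrier.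

Unless something else is named, an energy here is an electronic energy at ωB97M-V/def2-TZVP on geometries from B3LYP-D3(BJ)/def2-SVP in the gas phase and a barrier is counted from the separated molecules. On the barriers themselves, the blind forecast that the substituted carbon at nitrogen path would have the lower barrier does not hold: the barrier in electronic energy above the separated molecules at ωB97M-V/def2-TZVP//B3LYP-D3(BJ)/def2-SVP in the gas phase on the substituted carbon at carbon path, 14.0 kcal/mol, and that on the substituted carbon at nitrogen path, 14.7 kcal/mol, are about the same.

I want the gap as one number. In the calculation, the barrier in electronic energy above the separated molecules at ωB97M-V/def2-TZVP//B3LYP-D3(BJ)/def2-SVP in the gas phase of the substituted carbon at nitrogen path and that of the substituted carbon at carbon path lie 0.7 kcal/mol apart, which counts as about the same. The substituted carbon at carbon path and the substituted carbon at nitrogen path lie too close to name a winner.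

Next I go to the far ends of the two paths. The reaction energy in electronic energy between the separate, relaxed molecules of the two sides at ωB97M-V/def2-TZVP//B3LYP-D3(BJ)/def2-SVP in the gas phase on the substituted carbon at carbon path, -53.8 kcal/mol, and that on the substituted carbon at nitrogen path, -54.2 kcal/mol, are about the same.

Now I go back to the transition states. At each one, the reacting atoms C9, N3, N8, C6 and C7 form a ring of five atoms. I need a yardstick for the forming bonds. The bond orders are of Wiberg's kind, in the IAO basis, at B3LYP-D3(BJ)/def2-SVP. I place both saddle points on the path: the transition state is early in both paths.

I take the substituted carbon at carbon path now. C9-C7 has made 29% of its change in bond order at the transition state of the substituted carbon at carbon path, and N8-C6 has made 25% of its change in bond order. I compare those two bonds directly: C9-C7 and N8-C6 are about equally far along at the transition state of the substituted carbon at carbon path.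

I turn to the substituted carbon at nitrogen path. C9-C6 has made 30% of its change in bond order at the transition state of the substituted carbon at nitrogen path, and N8-C7 has made 23% of its change in bond order.

I set the two saddle points side by side. The mean share of their change in bond order that the two forming bonds have made at the transition state of the substituted carbon at carbon path, 27%, and that at the transition state of the substituted carbon at nitrogen path, 26%, are about the same.

Then I ask how evenly each pair of forming bonds advances. The synchronicity at the transition state of the substituted carbon at carbon path, 0.93, is larger than that at the transition state of the substituted carbon at nitrogen path, 0.86.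

I read the barriers once more. The barrier in electronic energy above the separated molecules at B3LYP-D3(BJ)/def2-SVP in the gas phase on the substituted carbon at carbon path, 9.4 kcal/mol, is lower than that on the substituted carbon at nitrogen path, 11.3 kcal/mol.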